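The bonds to make and break carry the labels of this reaction: `O=[c:5]1[o:7][n:3][c:4](-[c:1]2ccc(-c3ccc(Br)cc3)s2)[o:2]1>>O=[C:5]=[O:7].Brc1ccc(-c2cc[c:1]([N:3]=[C:4]=[O:2])s2)cc1`. C1-N3 forms. C1-C4, N3-O7 and C5-O2 break. C4-O2 and O7-C5 rise to double bonds.

What do the two sides look like? The left side is one molecule with a five-membered ring of two carbons, two oxygens and one nitrogen. C5 of that ring also carries a carbonyl oxygen outside the ring, and C4 is bonded through C1 to a sulfur ring, which bears a bromine-carrying benzene ring. The right side has two molecules. Carbon dioxide is built from C5, O7 and the carbonyl oxygen, and in the other molecule N3 is bonded to C1 and C4 is bonded to O2.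

As drawn, from left to right, this step is a loss of carbon dioxide from a dioxazolone to an isocyanate (the Lossen type).

Where do the geometries come from? The saddle point and the minima on both sides were optimised at B3LYP-D3(BJ)/def2-SVP, in the gas phase, and each other level here is a single point on those geometries. The setting, unless another is named: electronic energy, B3LYP-D3(BJ)/def2-SVP, the gas phase, with a barrier measured from the reactant at its lowest located minimum.

How high does the saddle point stand above the reactant, and what energy separates the two sides? The calculation arrives at a 40.4 kcal/mol barrier at B3LYP-D3(BJ)/def2-SVP in the gas phase, in electronic energy, above the reactant at its lowest located minimum. The whole step comes to a -39.3 kcal/mol reaction energy at B3LYP-D3(BJ)/def2-SVP in the gas phase, in electronic energy, between the separate, relaxed molecules of the two sides.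

How far does the number differ when the basis set changes and the functional stays? On those geometries the result is a 39.3 kcal/mol barrier at B3LYP-D3(BJ)/6-31G(d)//B3LYP-D3(BJ)/def2-SVP in the gas phase, in electronic energy, above the reactant at its lowest located minimum. For the two sides it yields a -33.9 kcal/mol reaction energy at B3LYP-D3(BJ)/6-31G(d)//B3LYP-D3(BJ)/def2-SVP in the gas phase, in electronic energy, between the separate, relaxed molecules of the two sides. Going from B3LYP-D3(BJ)/def2-SVP to B3LYP-D3(BJ)/6-31G(d)//B3LYP-D3(BJ)/def2-SVP, in electronic energy in the gas phase, lowers the barrier, counted from the reactant at its lowest located minimum, by 1.1 kcal/mol.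

One level remains, which keeps that basis set and exchanges the functional. What barrier comes out there? On the same geometries the calculation yields a 51.4 kcal/mol barrier at M06-2X/6-31G(d)//B3LYP-D3(BJ)/def2-SVP in the gas phase, in electronic energy, above the reactant at its lowest located minimum. Between the two sides stands a -30.6 kcal/mol reaction energy at M06-2X/6-31G(d)//B3LYP-D3(BJ)/def2-SVP in the gas phase, in electronic energy, between the separate, relaxed molecules of the two sides. Going from B3LYP-D3(BJ)/def2-SVP to M06-2X/6-31G(d)//B3LYP-D3(BJ)/def2-SVP, in electronic energy in the gas phase, raises the barrier, counted from the reactant at its lowest located minimum, by 11.0 kcal/mol. Outside that comparison, ωB97M-V/def2-TZVP, which benchmarks usually find more accurate, gives this step a barrier of 44.2 kcal/mol and a reaction energy of -35.7 kcal/mol on the same geometries.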